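Follow the step `[CH:3]#[N+:1][NH-:4].COC(=O)O[CH:7]=[C:9](C)C>>COC(=O)O[C@@H:7]1[CH:3]=[N:1][NH:4][C:9]1(C)C` along its path from the reactant end to the product end, and say where its transition state lies and how high it stands.

At the reactant end stand two molecules, `[CH:3]#[N+:1][NH-:4]` and `COC(=O)O[CH:7]=[C:9](C)C`. In the first, C3 carries one hydrogen and is drawn with a triple bond to N1, which bears a formal positive charge; N1 is joined by a single bond to N4, which bears a formal negative charge and one hydrogen. In the second, C7 carries one hydrogen and the oxygen of the methyl carbonate group, and it is drawn with a double bond to C9, which carries two methyl groups. As drawn, from left to right, this step is a 1,3-dipolar cycloaddition of a nitrile imine to an alkene.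

Drawn on the right is `COC(=O)O[C@@H:7]1[CH:3]=[N:1][NH:4][C:9]1(C)C`, whose five-membered ring runs through C7, C3, N1, N4 and C9. Reading the two sides against each other, two bonds form: C3-C7 is one new bond and N4-C9 is the other. C7-C9 drops to a single bond. C3-N1 is drawn triple on the left and double on the right. The formal charges on N1 and N4 are gone on the right, and N4 keeps its hydrogen. C7 is now a stereocentre, drawn with a defined configuration.

The path itself comes next, and its numbers need a convention. Unless the sentence names something else, read every energy as electronic energy at B3LYP-D3(BJ)/def2-SVP in the gas phase and every barrier as measured from the complex of the two partners. Bond orders are Wiberg bond orders in the IAO basis and charges are IAO charges.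

The atoms to look at are C3 with C7 and N4 with C9. In the calculation, once 1% of the stretch of the path in which the bonds change lies behind, the electronic energy at B3LYP-D3(BJ)/def2-SVP in the gas phase has come to 9.2 kcal/mol above the complex of the two partners; C3-C7 measures 2.60 Å (bond order 0.06), N4-C9 measures 2.71 Å (0.04).

Where on this stretch does the transition state lie? 29% of the stretch of the path in which the bonds change lies before the transition state. Is that transition state early or late? Early or late is judged here by the bond orders: on average the two forming bonds have come 25% of their way at the transition state (early under 40%, late over 60%), which makes it early; the place on the way, in per cent of the stretch, is a second measure. How high does it stand? The calculation gives a barrier of 14.5 kcal/mol at B3LYP-D3(BJ)/def2-SVP in the gas phase, in electronic energy, above the complex of the two partners. Beside it stands a barrier of 15.6 kcal/mol at ωB97M-V/def2-TZVP//B3LYP-D3(BJ)/def2-SVP in the gas phase, in electronic energy, above the complex of the two partners. The path runs in one stage.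

On the product side of the transition state, the bonds to look at are again C3-C7 and N4-C9. Once 97% of the stretch of the path in which the bonds change lies behind, the electronic energy at B3LYP-D3(BJ)/def2-SVP in the gas phase has come to 39.0 kcal/mol below the complex of the two partners; C3-C7 measures 1.54 Å (bond order 0.98), N4-C9 measures 1.74 Å (0.84). From the point at 97% of that stretch the energy has 13.3 kcal/mol yet to fall to the minimum at the product end of the path. The step has a -52.3 kcal/mol reaction energy at B3LYP-D3(BJ)/def2-SVP in the gas phase, in electronic energy, between the minima at the two ends of the path.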